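`COC(=O)C[S:6][O:5][CH2:4][C:3]#[C:8]C(C)(C)C`

Notes to self, sulfenate step, read the drawing before touching any numbers. S6 carries a methylene that leads to the methyl ester, and S6 is singly bonded to O5. O5 sits on the methylene carbon C4, and C4 is bonded to the alkyne carbon C3. C3 is triple bonded to C8, and C8 bears the tert-butyl group. So sulfur and the alkyne end C8 are linked through O5, C4 and C3.

The whole step as drawn: `COC(=O)C[S:6][O:5][CH2:4][C:3]#[C:8]C(C)(C)C>>COC(=O)C[S@@:6](=[O:5])[C:8](C(C)(C)C)=[C:3]=[CH2:4]`.

As drawn, from left to right, this step is a [2,3]-sigmatropic rearrangement of a propargylic sulfenate to an allenyl sulfoxide.

Reading across the arrow, C8-S6 forms and C4-O5 breaks. C3-C4 rises to a double bond and O5-S6 rises to a double bond. C8-C3 is drawn triple on the left and double on the right. On the right, C8 holds both the sulfur and the tert-butyl group, and C4 is a methylene end.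

The forecaster reasoned that no intermediate would appear, since the carbon-oxygen bond should be unable to break in the gas phase unless the carbon-sulfur bond formed with it. It expected one transition state and a single stage. The forecaster expected a strongly downhill step, with a strong sulfinyl bond and a carbon-sulfur bond replacing a weak sulfur-oxygen bond and a carbon-oxygen bond. It reasoned that such a step should have an early transition state with the forming bond still long. The forecaster argued that the polarised carbon-oxygen bond should loosen first, since sulfur would have the longest distance to travel. The forecaster judged the shift intrinsically easy, and it expected the tert-butyl group on C8 to push the barrier up somewhat.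

Conventions for these notes: the level is B3LYP-D3(BJ)/def2-SVP in the gas phase and the energies are given in electronic energy, unless something else is named; a barrier is counted from the minimum at the reactant end of the path. The charges are IAO charges and the bond orders are of Wiberg's kind, in the IAO basis.

The blind forecast that the path would run in one stage holds: the path has a single stage.

Now the two drawn bonds on the way up, C8-S6 and C4-O5. 24% into the stretch of the path in which the bonds change, the electronic energy at B3LYP-D3(BJ)/def2-SVP in the gas phase stands at 16.3 kcal/mol above the minimum at the reactant end of the path; C8-S6 is 2.52 Å long (bond order 0.18), C4-O5 is 1.64 Å long (0.74).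

Where does the transition state lie? The transition state comes at 45% of the stretch of the path in which the bonds change. The blind forecast that the transition state would be early does not hold: the two forming and breaking bonds have made 53% of their change in bond order at the transition state, on average: by that measure (under 40% early, over 60% late) it is central; where it lies on the way, in per cent of the stretch, is another measure.

How high is that saddle point? The climb comes out as a barrier in electronic energy above the minimum at the reactant end of the path at ωB97M-V/def2-TZVP//B3LYP-D3(BJ)/def2-SVP in the gas phase that comes to 23.0 kcal/mol. Beside it stands a barrier in electronic energy above the minimum at the reactant end of the path at B3LYP-D3(BJ)/def2-SVP in the gas phase that comes to 21.6 kcal/mol. The blind forecast of 21.0 kcal/mol for the barrier in electronic energy above the minimum at the reactant end of the path at B3LYP-D3(BJ)/def2-SVP in the gas phase was 0.6 kcal/mol too low, which counts as a hit.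

Do C4-O5 and C8-S6 change together or one after the other? The blind forecast that C4-O5 would change before C8-S6 along the path has the numbers leaning in its favour: they put C4-O5 ahead, though not by enough on every measure for a firm call. C4-O5 reaches half of its change at 40% of the stretch of the path in which the bonds change. C8-S6 reaches half of its change at 46% of that stretch.

Next point on the way down, same two bonds, C8-S6 and C4-O5. 75% into the stretch of the path in which the bonds change, the electronic energy at B3LYP-D3(BJ)/def2-SVP in the gas phase stands at 16.4 kcal/mol above the minimum at the reactant end of the path; C8-S6 is 2.03 Å long (bond order 0.64), C4-O5 is 2.47 Å long (0.11).

The point at 75% of that stretch is not the path's end: its energy stands 7.7 kcal/mol above the minimum at the product end of the path. The calculation gives an 8.7 kcal/mol reaction energy in electronic energy between the minima at the two ends of the path at B3LYP-D3(BJ)/def2-SVP in the gas phase. The blind forecast that the step would be strongly downhill does not hold at this level. A basis as small as def2-SVP describes oxidised sulfur poorly. B3LYP-D3(BJ)/def2-SVP puts this step's reaction energy too high: on the same geometries ωB97M-V/def2-TZVP gives +0.8 kcal/mol.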